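Which groups sit on the reacting atoms as drawn? The step is `CC(=O)[N-:5]/[N+:2](C)=[N:6]/C.C/[CH:1]=[CH:3]/CC#N>>CC(=O)[N:5]1[N:2](C)[N:6](C)[C@H:3](CC#N)[C@H:1]1C`.

As drawn, from left to right, this step is a 1,3-dipolar cycloaddition of an azimine to an alkene.

What does the azimine carry? N5 bears an acetyl group and the formal negative charge. N2, the middle atom, bears a methyl group and the formal positive charge. N6 bears a methyl group, and N6-N2 is drawn as a double bond.

What does the alkene carry? C1 bears a methyl group and C3 a cyanomethyl group, which places a methylene carbon between C3 and the cyano group. Each of these two alkene carbons also bears one hydrogen, and the methyl and cyanomethyl groups are drawn trans across the double bond.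

Which bonds change? Two bonds form: N6-C3 joins the methyl-bearing end of the azimine to the cyanomethyl-bearing carbon, and N5-C1 joins the acetyl-bearing end to the methyl-bearing carbon. N6-N2 drops to a single bond, and C3-C1 drops to a single bond. None is lost outright.

What stands on the product side? It is one neutral molecule with a saturated five-membered ring of three nitrogens and two carbons. C1 and C3 are stereocentres in it, each drawn with a defined configuration.

A reaction energy is the difference between the separate, relaxed molecules of the two sides; both levels are run on one set of geometries, from B3LYP-D3(BJ)/def2-SVP; the comparison is of electronic energies in the gas phase. This step's reaction energy reads -47.5 kcal/mol at M06-2X/def2-TZVP and -49.7 kcal/mol at ωB97M-V/def2-TZVP: the reaction energy shifts by -2.2 kcal/mol. Over 232 counted steps of this class, the shift has its median at -2.1 kcal/mol; -2.6 kcal/mol to -1.2 kcal/mol holds eight of ten; this step, one of those counted, lies inside that span. On a further step of the class, the class's rule gives that step's reaction energy at ωB97M-V/def2-TZVP as the one at M06-2X/def2-TZVP less 2.1 kcal/mol, give or take 0.9 kcal/mol, as far as that span reaches from the median; it is the shift's spread that the margin measures: how near either level comes to the true value is another matter. This step by the rule: -47.5 kcal/mol less 2.1 kcal/mol comes to -49.6 kcal/mol, where ωB97M-V/def2-TZVP gives -49.7 kcal/mol, a gap of 0.1 kcal/mol, inside the margin.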